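`C[C@]1([Si](C)(C)C)C[C@H:9]2[CH:8]=[N:1][C@@H:6]1[N:3]=[N:4]2`

Let us stand at the board and begin with what sits around the reacting atoms. C6 carries a hydrogen and is bonded to N1, to N3 and to a quaternary ring carbon that bears a methyl group and a trimethylsilyl group. C9 also carries a hydrogen and is bonded to C8, to N4 and to a methylene group, and that methylene group links back to the same quaternary carbon. So C6 and C9 are the two bridgeheads, and three bridges of two atoms each run between them: N1 with C8, N3 with N4, and the quaternary carbon with the methylene group.

The step on the board is `C[C@]1([Si](C)(C)C)C[C@H:9]2[CH:8]=[N:1][C@@H:6]1[N:3]=[N:4]2>>C[C@]1([Si](C)(C)C)C[CH:9]=[CH:8][N:1]=[CH:6]1.[N:4]#[N:3]`. As drawn, from left to right, this step is a retro-Diels-Alder loss of dinitrogen from the bicyclic adduct of an azine and an alkene.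

We read the two sides against each other. C9-N4 breaks, and N3-C6 breaks. C9-C8 rises to a double bond, C6-N1 rises to a double bond, and N1-C8 drops to a single bond. N4-N3, drawn double on the left, is drawn triple on the right. The bridge of N3 and N4 leaves as `N#N`, while N1 and C8 stay in the ring. The six-membered ring that remains, `C[C@@]1([Si](C)(C)C)C=NC=CC1`, keeps the quaternary carbon with its methyl and trimethylsilyl groups.

We fix our terms at this point: energies are given in electronic energy at B3LYP-D3(BJ)/def2-SVP in the gas phase, unless something else is named, and a barrier is counted from the minimum at the reactant end of the path. As for the bonds, the bond orders are of Wiberg's kind, in the IAO basis. We put a finger on C9-N4 and N3-C6, and in the calculation at 1% of the stretch of the path in which the bonds change the electronic energy at B3LYP-D3(BJ)/def2-SVP in the gas phase is 1.1 kcal/mol above the minimum at the reactant end of the path, with C9-N4 at 1.57 Å (bond order 0.88), N3-C6 at 1.56 Å (0.88).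

Where does the transition state lie? The transition state lies at 26% of the stretch of the path in which the bonds change.

How high is the barrier? The calculation has a barrier in electronic energy above the minimum at the reactant end of the path at B3LYP-D3(BJ)/def2-SVP in the gas phase that comes to 6.9 kcal/mol. Beside it stands a barrier in electronic energy above the minimum at the reactant end of the path at ωB97M-V/def2-TZVP//B3LYP-D3(BJ)/def2-SVP in the gas phase that comes to 10.0 kcal/mol.

How far have the bond changes come at the saddle point? Judged by how far the bond changes have come at the transition state, 37% on average (under 40% early, over 60% late), the transition state is early; the per cent of the stretch says where it lies on the way, which is another measure. Along the path the bonds change in one stage.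

And how long are C9-N4 and N3-C6 on the far side of the transition state? At 96% of the stretch of the path in which the bonds change the electronic energy at B3LYP-D3(BJ)/def2-SVP in the gas phase is 22.3 kcal/mol below the minimum at the reactant end of the path, with C9-N4 at 2.54 Å (bond order 0.05), N3-C6 at 2.42 Å (0.06).

At 96% of that stretch the path is not yet at its end: the energy there lies 12.1 kcal/mol above the minimum at the product end of the path. The calculation gives the step a -34.4 kcal/mol reaction energy in electronic energy between the minima at the two ends of the path at B3LYP-D3(BJ)/def2-SVP in the gas phase.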